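How high is the barrier of this step, and how much does that figure depend on the calculation behind it?

Let us begin with the groups drawn on the reacting atoms in `O=C[C@@:2]1(C(F)(F)F)[CH2:9][C:5](=O)[O:3]1>>O=C[C:2](C(F)(F)F)=[CH2:9].O=[C:5]=[O:3]`. The step drawn here, read from left to right, is a loss of carbon dioxide from a beta-lactone ([2+2] cycloreversion to an alkene).

The molecule on the left, `O=C[C@@:2]1(C(F)(F)F)[CH2:9][C:5](=O)[O:3]1`, holds a four-membered ring: C2 is bonded to C9, C9 to C5, C5 to O3 and O3 back to C2. C2 carries no hydrogen. Its four bonds go to C9, to O3, to the carbon of a formyl group and to the carbon of a trifluoromethyl group, and it is the stereocentre of the molecule. C9 is a methylene group, with two hydrogens beside its bonds to C2 and C5. C5 is the carbonyl carbon of the lactone: it bears a doubly bonded oxygen outside the ring and is joined to C9 and O3 by single bonds. O3 is the ring oxygen and links C5 to C2. The formyl and trifluoromethyl groups appear unchanged on the right.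

Two bonds break, C9-C5 and C2-O3, and they lie on opposite sides of the ring. Of the two remaining ring bonds, C9-C2 rises to a double bond, and O3-C5 rises to a double bond. The right side holds two molecules. One is `[CH2:9]=[C:2](C=O)C(F)(F)F`, whose new carbon-carbon double bond joins C2, which still bears the formyl and trifluoromethyl groups and is no longer a stereocentre, to the methylene end C9. The other is `O=[C:5]=[O:3]`, in which C5 now bears two double bonds, one to O3 and one to the oxygen it already carried.

Barriers from the reactant at its lowest located minimum, in electronic energy, in the gas phase, on geometries optimised at B3LYP-D3(BJ)/def2-SVP. 40.7 kcal/mol at B3LYP-D3(BJ)/def2-SVP, 38.9 kcal/mol at B3LYP-D3(BJ)/def2-TZVP: this step's barrier moves by -1.8 kcal/mol between the two. That move has a median of -3.1 kcal/mol in its class (167 steps computed alike) and runs from -3.9 kcal/mol to -2.3 kcal/mol in eight of ten: this step lies over the upper end of that span. The barrier at B3LYP-D3(BJ)/def2-SVP with the class's median added came within 0.8 kcal/mol of the barrier at B3LYP-D3(BJ)/def2-TZVP in eight of ten or more of these steps: allow for as much on a next step of the class. On this step itself 40.7 kcal/mol with the median added gives 37.6 kcal/mol, 1.3 kcal/mol from the 38.9 kcal/mol at B3LYP-D3(BJ)/def2-TZVP: outside that allowance; with nothing added the two barriers lie 1.8 kcal/mol apart; this step is itself among the 167 steps counted. On the same geometries the more reliable ωB97M-V/def2-TZVP gives this step a barrier of 47.4 kcal/mol.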